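How far along its path from the two partners to the ring does the saddle point of this step lie, and where does that place the step among its like?

At the reactant end of the path, before any bond has started to change, there are two molecules with no bond between them. The step as drawn is `C/[N+:7]([CH2-:9])=[CH:5]/C#N.COC(=O)[CH:8]=[CH2:2]>>COC(=O)[C@H:8]1[C@@H:5](C#N)[N:7](C)[CH2:9][CH2:2]1`. The step drawn here, read from left to right, is a 1,3-dipolar cycloaddition of an azomethine ylide to an alkene.

The reacting unit of the ylide is the chain of C9, N7 and C5. N7 stands in the middle of this chain, carries a formal positive charge and bears a methyl group. C9 is a methylene end with a formal negative charge; it is joined to N7 by a single bond and bears two hydrogens. C5 is joined to N7 by a double bond and bears one hydrogen and a cyano group.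

The alkene is the other partner. C2 is its methylene end, with two hydrogens, and it is joined to C8 by a double bond. C8 bears one hydrogen and an ester group, attached through the carbonyl carbon, and the ester group ends in a methoxy group.

Two bonds form between the partners. C5-C8 forms between the carbon that bears the cyano group and the carbon that bears the ester group. C9-C2 forms between the two methylene ends. C8-C2 and C5-N7 each drop to a single bond. No bond breaks.

The product is a pyrrolidine, a saturated five-membered ring of four carbons and one nitrogen, and it bears no formal charge. Going round the ring from the nitrogen, one meets the carbon with the cyano group, the carbon with the ester group, and then two methylene groups. N7 keeps its methyl group, C5 its cyano group and C8 its ester group, and C5 and C8 each keep one hydrogen. C5 and C8 are neighbours in the ring and are stereocentres as drawn.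

The path between these two ends passes through a saddle point of exo shape, with the ester's carbonyl group s-trans to the C8-C2 double bond.

Energies are electronic, at B3LYP-D3(BJ)/def2-SVP in the gas phase, counted from the complex of the two partners; how far a bond has come means the share made of its change in Wiberg bond order between the path's two ends. The barrier comes to 2.6 kcal/mol, the reaction energy to -43.0 kcal/mol. The saddle point in numbers: C5-C8 2.69 Å (bond order 0.17) and C9-C2 2.28 Å (bond order 0.31). The 258 steps of its class, computed alike, have a median of 27% for how far the two forming bonds have come at the saddle point, and eight of ten lie between 20% and 30%; here it is 22% on the mean: this step lies inside that span. Up to a reaction energy of -43.0 kcal/mol, their median, these steps make up the more downhill half, with saddle points at a median of 26%; the other half at 27%: within a point of each other: in this class the two halves do not part; this step is of the more downhill half. Over 87 classes computed alike the classes' saddle points lie at a median of 27% in the most downhill third of the classes, by their median reaction energies (-107.9 kcal/mol to -31.5 kcal/mol), of 39% in the middle third and of 51% in the third at the uphill end (-9.5 kcal/mol to +39.7 kcal/mol); this step's class, at -43.0 kcal/mol, stands in the first third; for related steps textbooks know this direction, the more downhill the earlier the saddle point, as the Hammond postulate. In this step's class the bonds have come within 7 points of the class's median in eight of ten or more of the steps: so much to allow for on a next step of the class. For steps of this kind the more reliable ωB97M-V/def2-TZVP puts the reaction energy about 9 kcal/mol lower than B3LYP-D3(BJ)/def2-SVP does, which would make it about -52 kcal/mol for this step. At ωB97M-V/def2-TZVP the median reaction energy for this step's class would be about -52 kcal/mol in place of -43.0 kcal/mol.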